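I start with what is drawn. The diene is `Cl[C:9]1=[CH:2]C[CH:3]=[CH:8]1`. Its chlorine sits on C9, right next to C2, and C2 is a reacting atom. The aldehyde is `FC(F)[CH:7]=[O:5]`, with a difluoromethyl group on C7. The other member's aldehyde is `Fc1cc(F)cc([CH:7]=[O:5])c1`, with a 3,5-difluorophenyl group on that same C7. That is the one change. It sits directly on an atom that gains a bond.

I write the whole step out: `Cl[C:9]1=[CH:2]C[CH:3]=[CH:8]1.FC(F)[CH:7]=[O:5]>>FC(F)[C@@H:7]1[C@@H:3]2C[C@@H:2]([C:9](Cl)=[CH:8]2)[O:5]1`. Two bonds must form, C3-C7 and C2-O5. C7-O5 drops to a single bond. C9-C2 and C3-C8 each drop to a single bond, and C8-C9 rises to a double bond. I now have the atoms fixed.

Before any number comes the blind forecast. The forecaster reasoned that a carbonyl group would be a poor partner unless made strongly electron-poor. It reasoned that the difluoromethyl group would pull electron density inductively through one bond and make C7 more electrophilic. The forecaster thought that no conjugation would be lost there. It expected the aryl ring to be conjugated with the carbonyl, and it reasoned that this conjugation would be partly sacrificed as C7 turned tetrahedral. The forecaster expected the two ring fluorines to act on C7 only through the ring. The forecaster concluded that the difluoromethyl member would have the lower barrier, and that the gap would be clear.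

Here the level is ωB97M-V/def2-TZVP//B3LYP-D3(BJ)/def2-SVP in the gas phase, energies are told in electronic energy and a barrier is measured from the separated molecules, save where something else is named. The members are compared by their exo transition states, and the endo ones are left out. The blind forecast that the difluoromethyl member would have the lower barrier holds: the barrier in electronic energy above the separated molecules at ωB97M-V/def2-TZVP//B3LYP-D3(BJ)/def2-SVP in the gas phase for the 3,5-difluorophenyl member, 21.2 kcal/mol, is higher than that for the difluoromethyl member, 16.3 kcal/mol. As for the margin, the blind forecast of 4.0 kcal/mol for the gap by which the difluoromethyl member would lie below the other, both barriers taken in electronic energy above the separated molecules at ωB97M-V/def2-TZVP//B3LYP-D3(BJ)/def2-SVP in the gas phase, came out 0.9 kcal/mol too small, which counts as a hit. I keep one figure in hand: the barrier in electronic energy above the separated molecules at ωB97M-V/def2-TZVP//B3LYP-D3(BJ)/def2-SVP in the gas phase of the 3,5-difluorophenyl member lies 4.9 kcal/mol above that of the difluoromethyl member. Beside it I set one more comparison, where the barrier in electronic energy above the separated molecules at B3LYP-D3(BJ)/def2-SVP in the gas phase for the difluoromethyl member, 10.9 kcal/mol, is lower than that for the 3,5-difluorophenyl member, 18.3 kcal/mol.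

I turn to the transition states. The bond orders are of Wiberg's kind, in the IAO basis, at B3LYP-D3(BJ)/def2-SVP. The group sits on C7. The bond to ask about is C3-C7. The share of its change in bond order that C3-C7 has made at the transition state of the difluoromethyl member, 53%, and that at the transition state of the 3,5-difluorophenyl member, 52%, are about the same. I take that as it stands.

Now the other new bond, the one at the oxygen. The share of its change in bond order that C2-O5 has made at the transition state of the 3,5-difluorophenyl member, 44%, is larger than that at the transition state of the difluoromethyl member, 32%. Inside the difluoromethyl member, at the transition state of the difluoromethyl member, C3-C7 is further along than C2-O5. I also want the mean over both new bonds. On average the two forming bonds stand at 43% of their change in bond order at the transition state of the difluoromethyl member, and on average the two forming bonds stand at 48% of their change in bond order at the transition state of the 3,5-difluorophenyl member.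

How evenly do the two bonds change? The synchronicity at the transition state of the 3,5-difluorophenyl member, 0.92, is larger than that at the transition state of the difluoromethyl member, 0.76. Where on the path does the saddle point stand? The transition state is central in both members. Where does the step end? The reaction energy in electronic energy between the separate, relaxed molecules of the two sides at ωB97M-V/def2-TZVP//B3LYP-D3(BJ)/def2-SVP in the gas phase for the difluoromethyl member, -18.2 kcal/mol, is lower than that for the 3,5-difluorophenyl member, -10.8 kcal/mol.

One question remains. Does the share of change at C2-O5 go along with the barrier in this pair?

In this pair the lower barrier in electronic energy above the separated molecules at ωB97M-V/def2-TZVP//B3LYP-D3(BJ)/def2-SVP in the gas phase goes with the smaller share of its change in bond order that C2-O5 has made at the transition state.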